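`Clc1cc(Cl)c[n:6]c1.Clc1ccc([C:4](=[O:7])[O:3][OH:8])cc1`

The two ring carbons next to N6 carry hydrogen, and the chlorine atoms of the pyridine sit on the carbons beyond them. In the peracid, O8 carries H8 and is bonded to O3. O3 is bonded to the carbonyl carbon C4, whose double bond goes to O7, and a chlorine stands para to C4 on the benzene ring. The reaction as drawn is `Clc1cc(Cl)c[n:6]c1.Clc1ccc([C:4](=[O:7])[O:3][OH:8])cc1>>Clc1cc(Cl)c[n+:6]([O-:8])c1.Clc1ccc([C:4]([OH:7])=[O:3])cc1`.

As drawn, from left to right, this step is an oxidation of a pyridine at nitrogen to its N-oxide by a peracid.

Which bonds change? N6-O8 forms and H8-O7 forms, while O8-O3 and O8-H8 break. O3-C4 rises to a double bond and C4-O7 drops to a single bond.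

What might the structures promise? The forecaster reasoned that the two chlorines on the pyridine would weaken N6 as a nucleophile, and that the chlorine on the peracid ring would partly offset this by making O8 more electrophilic. It reasoned that the proton shift built into the cycle would need no outside base. The exchange of a weak oxygen-oxygen bond for a strong nitrogen-oxygen bond was expected to make the step strongly downhill.

How high is the climb? What follows is electronic energy at ωB97M-V/def2-TZVP on geometries from B3LYP-D3(BJ)/def2-SVP in the gas phase, with each barrier counted from the separated molecules, wherever nothing else is named. The calculation places the saddle point at a barrier of 23.9 kcal/mol in electronic energy above the separated molecules at ωB97M-V/def2-TZVP//B3LYP-D3(BJ)/def2-SVP in the gas phase. The blind forecast of 21.0 kcal/mol for the barrier in electronic energy above the separated molecules at ωB97M-V/def2-TZVP//B3LYP-D3(BJ)/def2-SVP in the gas phase turned out 2.9 kcal/mol too low.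

What does the kind of energy do to that value? Zero-point energy comes next, with a barrier of 23.5 kcal/mol in electronic energy with zero-point energy above the separated molecules at ωB97M-V/def2-TZVP//B3LYP-D3(BJ)/def2-SVP in the gas phase. Enthalpy gives a barrier of 23.7 kcal/mol in enthalpy above the separated molecules at ωB97M-V/def2-TZVP//B3LYP-D3(BJ)/def2-SVP in the gas phase. Harmonic free energy yields a barrier of 33.9 kcal/mol in free energy (harmonic, 1 atm) above the separated molecules at ωB97M-V/def2-TZVP//B3LYP-D3(BJ)/def2-SVP in the gas phase.

The treatment of low modes after Grimme gives each vibration an entropy between that of a harmonic oscillator and that of a free rotor, closer to the rotor the softer the vibration, while zero-point energy and enthalpy stay harmonic. That treatment delivers a barrier of 36.4 kcal/mol in free energy (low modes after Grimme, 1 atm) above the separated molecules at ωB97M-V/def2-TZVP//B3LYP-D3(BJ)/def2-SVP in the gas phase.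

The standard state is the last thing to vary. Harmonic modes then give a barrier of 32.1 kcal/mol in free energy (harmonic, 1 M) above the separated molecules at ωB97M-V/def2-TZVP//B3LYP-D3(BJ)/def2-SVP in the gas phase. The low modes after Grimme give a barrier of 34.5 kcal/mol in free energy (low modes after Grimme, 1 M) above the separated molecules at ωB97M-V/def2-TZVP//B3LYP-D3(BJ)/def2-SVP in the gas phase.

From where is the count taken? From a second zero, the calculation finds a barrier of 31.8 kcal/mol in electronic energy above the complex of the two partners at ωB97M-V/def2-TZVP//B3LYP-D3(BJ)/def2-SVP in the gas phase. The free energy from that zero comes to a barrier of 31.0 kcal/mol in free energy (harmonic, 1 M) above the complex of the two partners at ωB97M-V/def2-TZVP//B3LYP-D3(BJ)/def2-SVP in the gas phase.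

Where does the step lead? The step shows a reaction energy that comes to -26.2 kcal/mol in electronic energy between the minima at the two ends of the path at ωB97M-V/def2-TZVP//B3LYP-D3(BJ)/def2-SVP in the gas phase. It also shows a reaction energy that comes to -28.4 kcal/mol in electronic energy between the minima at the two ends of the path at B3LYP-D3(BJ)/def2-SVP in the gas phase. It has a reaction energy that comes to -20.1 kcal/mol in electronic energy between the separate, relaxed molecules of the two sides at ωB97M-V/def2-TZVP//B3LYP-D3(BJ)/def2-SVP in the gas phase. The blind forecast of -46.0 kcal/mol for the reaction energy in electronic energy between the separate, relaxed molecules of the two sides at ωB97M-V/def2-TZVP//B3LYP-D3(BJ)/def2-SVP in the gas phase turned out 25.9 kcal/mol too low.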